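The bonds that change are read from this step: `[CuH:4]<-1<-2(<-[CH:1](C[C@@H]3C(C=C4[C@@](C3)([C@H](Cc3cnc(cc3)OC)C)OCO4)=O)=[CH2:3]2)<-[P](C)(CC[P]1(C)C)C>>[Cu:4]<-1([CH2:3][CH2:1]C[C@H]2C[C@]3([C@H](Cc4cnc(OC)cc4)C)OCOC3=CC2=O)<-[P](C)(CC[P]1(C)C)C`. As drawn, C1-H4 forms while Cu4-H4 and Cu4-C1 break. The step is the shift of a hydride from copper to the inner carbon of a bound alkene. The inner carbon is C1, which carries the substituent, and the end carbon is C3, a terminal methylene. Before the shift, Cu4 holds H4 and grips the alkene C1-C3 side-on. At the start Cu4 bears bis(dimethylphosphino)ethane. Both phosphorus atoms lend electrons to the metal and close a five-membered ring with it. From C1 a methylene leads to a six-membered ring ketone, which contains a ring alkene and is fused to a five-membered ring with two oxygens. The side chain on that fused system ends in a methoxypyridine. Only the phosphine, H4 and the alkene are attached to Cu4.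

Both geometries and energies stem from OrbMol v2 (a neural network potential); the potential was trained to reproduce ωB97M-V/def2-TZVPD, and geometries and energies carry a correction from a small network, which learned at that level from related steps but from none that leave copper on the end carbon. The drawing leaves some questions open. Which carbon was to receive H4, and what set that choice? The direction of addition was fixed by the drawing and not found by the calculation, and the direction that puts Cu4 on C1 is not told here. Did any other group of the molecule compete for the hydride? No other reactive group of the molecule was tried. Which spin state applies? All three points were calculated with paired spins, as a singlet.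

The shape comes next. Cu4-H4 is 1.60 Å at the start and 1.62 Å at the saddle, and Cu4-C1 is 2.18 Å at the start and 2.12 Å at the transition state. C1-H4 comes to 1.66 Å in the transition structure. C1-C3 is 1.36 Å at the start and 1.42 Å at the transition state. In the final form, Cu4 is bonded to C3 by a single bond, C1-C3 is a single bond, and the former H4 sits on C1 as part of a new methylene. No bond lengths are quoted for the end, as too few were checked.

The energies complete the picture. Gas-phase electronic energy is meant, counted from the starting minimum. The shift crosses an activation barrier of 14.4 kcal/mol. The path was followed from a single initial conformer. Counted from the start, the final form is 9.0 kcal/mol lower, and the final form faces an activation barrier of 23.4 kcal/mol for the way back. The electronic energies contain no zero-point energy, and a hydrogen moves in this step.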